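The forecaster thought at once of a sigmatropic shift of the allyl group from oxygen to carbon. The starting ether is `FC(F)(F)[c:5]1c[cH:1][cH:3][cH:8][c:10]1[O:12][CH2:4][CH:11]=[CH2:7]`, and the species it passes into is `FC(F)(F)[C:5]1=C[CH:1]=[CH:3][C@@H:8]([CH2:7][CH:11]=[CH2:4])[C:10]1=[O:12]`. As drawn, O12 carries the allyl chain C4, C11, C7 and is attached to the ring carbon C10. One neighbour of C10 is C8, which bears a hydrogen. The other neighbour is C5, which bears the trifluoromethyl group. In going to the product O12-C4 breaks and C8-C7 forms, so the allyl chain ends up attached through its other end. In the product, C10 and O12 are drawn as a carbonyl group, C8 has become a saturated carbon with four different neighbours, and the new terminal double bond lies between C4 and C11.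

The forecaster pictured the six atoms O12, C4, C11, C7, C8 and C10 as a cyclic array in a chair arrangement. The forecaster reasoned that the trifluoromethyl group would act on C8 only through the ring, and it thought that this influence on the barrier should be small. The forecaster judged that the main cost would be the conversion of the benzene ring into a cyclohexadienone. On that reasoning the barrier was expected to exceed that of an aliphatic allyl vinyl ether. For the geometry, the forecaster assumed that the carbon-oxygen bond would be considerably stretched at the saddle point, while the new carbon-carbon bond would still be long and only partly made. The forecaster concluded that neither bond would be at an extreme of its change, so that the transition state should be central on the reaction coordinate.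

The geometry comes first. On the way from the ether, the departing bond starts with O12-C4 measuring 1.44 Å at the reactant end of the path. The optimised saddle point has O12-C4 measuring 2.16 Å at the transition state. On this distance, the forecast of 1.95 Å for O12-C4 is 0.21 Å shorter than the calculated value. The other end of the allyl chain approaches C8, and the calculation finds C8-C7 measuring 2.22 Å. The forecast of 2.25 Å for C8-C7 is 0.03 Å longer than the calculated value and counts as a hit. Once the bond is made, the path ends with C8-C7 measuring 1.58 Å at the product end of the path.

How far has each bond come at this point? A word on definitions is needed here: the charges are IAO charges and the bond orders are of Wiberg's kind, in the IAO basis, at B3LYP-D3(BJ)/def2-SVP. The saddle point shows a bond order of 0.27 for O12-C4 at the transition state and a bond order of 0.36 for C8-C7. Expressed as progress, O12-C4 stands at 71% of its change in bond order, whereas C8-C7 stands at 39% of its change in bond order. As for the sequence, along the path C8-C7 lags behind O12-C4, and the path has a single stage. The remaining bonds of the six-membered array respond as well: the allyl fragment has a bond order of 1.52 for C4-C11 at the transition state and a bond order of 1.42 for C11-C7. On the ring side there is a bond order of 1.47 for C10-O12 beside a bond order of 1.17 for C8-C10. The change reaches bonds outside the array, with a bond order of 1.27 for C8-C3, a bond order of 1.15 for C10-C5 and a bond order of 1.57 for C3-C1. The oxygen atom goes from a charge of -0.36 e on O12 at the reactant end of the path to a charge of -0.44 e on O12 at the transition state. For the pair of bonds that are made and unmade, the two forming and breaking bonds have made 55% of their change in bond order on average. Regarding the place of the saddle point on the path, the blind forecast that the transition state would be central holds: this is a central transition state.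

The energies remain, and their convention must be fixed: what follows is electronic energy at ωB97M-V/def2-TZVP on geometries from B3LYP-D3(BJ)/def2-SVP in the gas phase wherever nothing else is named, with each barrier counted from the reactant at its lowest located minimum. The two sides of the reaction are separated by a 10.2 kcal/mol reaction energy in electronic energy between the separate, relaxed molecules of the two sides at ωB97M-V/def2-TZVP//B3LYP-D3(BJ)/def2-SVP in the gas phase. Passing over the chair saddle point requires a barrier in electronic energy above the reactant at its lowest located minimum at ωB97M-V/def2-TZVP//B3LYP-D3(BJ)/def2-SVP in the gas phase that comes to 39.2 kcal/mol. Set against this number, the blind forecast of 33.0 kcal/mol for the barrier in electronic energy above the reactant at its lowest located minimum at ωB97M-V/def2-TZVP//B3LYP-D3(BJ)/def2-SVP in the gas phase lies 6.2 kcal/mol under the calculated value.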